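In the reactant `CO[C:5]1=[C:3](c2ccccn2)[CH2:4][C:8](=O)[O:1][CH2:9]1` a methoxy group sits on C5 and a pyridyl group on C3, the two ring carbons joined by the double bond. The ring holds six atoms: C5, C3, C4, C8, O1 and C9. The methylene carbon C4 links C3 to the carbonyl carbon C8, and the methylene carbon C9 links C5 to the ring oxygen O1. The step as drawn is `CO[C:5]1=[C:3](c2ccccn2)[CH2:4][C:8](=O)[O:1][CH2:9]1>>CO[C:5]([C:3](c1ccccn1)=[CH2:4])=[CH2:9].O=[C:8]=[O:1]`. As drawn, from left to right, this step is a retro-hetero-Diels-Alder loss of carbon dioxide from a 3,6-dihydro-2-pyranone to a diene. Two bonds break, C4-C8 and C9-O1, and C8 leaves with O1 in carbon dioxide. In the drawn diene C3-C5 drops to a single bond, C4-C3 rises to a double bond and C5-C9 rises to a double bond; in the carbon dioxide C8-O1 rises to a double bond. What the drawing leaves open is how these changes run.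

The forecaster reasoned that the electrons would reorganise in one closed cycle across six atoms, so a single transition state and a path in one stage should suffice. The forecaster argued that the methoxy oxygen on C5 would push electron density toward C9 as C9-O1 stretched. It reasoned that the pyridyl group on C3 would favour keeping C4-C8 intact for longer. The forecaster concluded that C9-O1 would change before C4-C8. The forecaster judged that two strong bonds would have to lengthen before the cyclic reorganisation paid back, so the transition state should be central. It also reasoned that this lengthening would set the height of the barrier, and that the methoxy and pyridyl groups would lower it.

Barriers are counted from the minimum at the reactant end of the path; unless something else is named they are given in electronic energy, in the gas phase, at B3LYP-D3(BJ)/def2-SVP. The bond orders are of Wiberg's kind, in the IAO basis and the charges are IAO charges. The bonds to watch on the climb are C4-C8 and C9-O1: 24% into the stretch of the path in which the bonds change, the electronic energy at B3LYP-D3(BJ)/def2-SVP in the gas phase stands at 30.9 kcal/mol above the minimum at the reactant end of the path; C4-C8 is 1.55 Å long (bond order 0.90), C9-O1 is 1.90 Å long (0.67).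

Where does the transition state lie? The transition state lies at 50% of the stretch of the path in which the bonds change. The blind forecast that the transition state would be central holds: judged by how far the bond changes have come at the transition state, 51% on average (under 40% early, over 60% late), the transition state is central; the per cent of the stretch says where it lies on the way, which is another measure.

How high is the barrier? The calculation gives a barrier of 47.4 kcal/mol in electronic energy above the minimum at the reactant end of the path at ωB97M-V/def2-TZVP//B3LYP-D3(BJ)/def2-SVP in the gas phase. The path's own profile has a barrier of 41.2 kcal/mol in electronic energy above the minimum at the reactant end of the path at B3LYP-D3(BJ)/def2-SVP in the gas phase. The blind forecast of 38.0 kcal/mol for the barrier in electronic energy above the minimum at the reactant end of the path at B3LYP-D3(BJ)/def2-SVP in the gas phase lies 3.2 kcal/mol under the calculated value.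

Do C4-C8 and C9-O1 change together or one after the other? The blind forecast that C9-O1 would change before C4-C8 along the path holds: along the path C4-C8 lags behind C9-O1. C9-O1 reaches half of its change at 38% of the stretch of the path in which the bonds change, and C4-C8 reaches half of its change at 63% of that stretch. On the overall course of the bond changes, the blind forecast that the path would run in one stage holds: along the path the bonds change in one stage.

Beyond the saddle, C4-C8 and C9-O1 are the bonds to look at again: 96% into the stretch of the path in which the bonds change, the electronic energy at B3LYP-D3(BJ)/def2-SVP in the gas phase stands at 20.0 kcal/mol above the minimum at the reactant end of the path; C4-C8 is 2.28 Å long (bond order 0.10), C9-O1 is 2.51 Å long (0.02).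

The point at 96% of that stretch is not the path's end: its energy stands 24.3 kcal/mol above the minimum at the product end of the path. The step has a reaction energy of -4.3 kcal/mol in electronic energy between the minima at the two ends of the path at B3LYP-D3(BJ)/def2-SVP in the gas phase.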